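The forecaster's first look at the page takes in this reaction: `Cl[C:5]#[N+:9][N-:6]c1ccccc1.COC(OC)[C:3]#[CH:1]>>COC(OC)[c:3]1[c:5](Cl)[n:9][n:6](-c2ccccc2)[cH:1]1`. The step drawn here, read from left to right, is a 1,3-dipolar cycloaddition of a nitrile imine to an alkyne. Partner A is `Cl[C:5]#[N+:9][N-:6]c1ccccc1`, which bears C5, N6 and N9, and partner B is `[CH:1]#[C:3]C(OC)OC`, which bears C1 and C3.

For a synthetic chemist the drawing is the natural place to begin. Partner A carries a chlorine on C5 and a phenyl ring on N6, with N9 between them. Partner B is a terminal alkyne: C1 bears a hydrogen, and C3 bears a carbon with two methoxy groups on it, an acetal. In the product, C5-C3 and N6-C1 are new bonds, and C1, C3, C5, N9 and N6 make up a five-membered ring, a pyrazole with the chlorine still on C5, the phenyl ring still on N6 and the acetal still on C3. Two bonds form, and nothing leaves: every atom of both partners ends up in the product.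

From those structures the forecaster reasoned that closing this ring should release a great deal of energy. It concluded that the transition state should come early, with both forming bonds still long. The forecaster judged partner A to be a reactive, high-energy molecule, and it thought the chlorine should make C5 more electrophilic. The acetal on partner B was thought to be only weakly withdrawing. From these points the forecaster inferred a single figure for the barrier above the separated molecules. The two forming bonds were expected to differ. The forecaster reasoned that N6-C1 should be the shorter bond because the bare terminal carbon C1 should be a good electronic match for N6. It reasoned that C5-C3 should be the longer bond because it should link the chlorine-bearing carbon to the acetal-bearing carbon. The forecaster assumed a figure for each length.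

Energies can wait until the geometry is on the table, and the place to start is the pair of new bonds. The optimised transition state has a C5-C3 distance of 2.37 Å at the transition state; the forecast of 2.40 Å for C5-C3 was 0.03 Å too long, which counts as a hit. The other new bond stands in the same structure with an N6-C1 distance of 2.53 Å. The forecast of 2.25 Å for N6-C1 was 0.28 Å too short. For a yardstick, the product has a C5-C3 distance of 1.43 Å at the product end of the path and an N6-C1 distance of 1.37 Å.

Distances are one way to follow a bond, and bond orders are another. By bond order is meant the Wiberg bond order in the IAO basis, by charge the IAO charge, at B3LYP-D3(BJ)/def2-SVP. The structure carries C5-C3 with a bond order of 0.18 at the transition state and N6-C1 with a bond order of 0.14. The bonds inherited from the partners stand at N9-N6 with a bond order of 1.43, C5-N9 with a bond order of 2.03 and C3-C1 with a bond order of 2.68. In terms of progress, C5-C3 has made 14% of its change in bond order, and N6-C1 has made 11% of its change in bond order. The two forming bonds have made 13% of their change in bond order on average. The path runs in one stage. As to the look of this structure, the blind forecast that the transition state would be early holds: the transition state is early.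

Now the energies: what follows is electronic energy with zero-point energy at ωB97M-V/def2-TZVP on geometries from B3LYP-D3(BJ)/def2-SVP in the gas phase wherever nothing else is named, with each barrier counted from the separated molecules. Bending the two partners into shape is the price of reaching this structure, and the electronic distortion energy of partner A at B3LYP-D3(BJ)/def2-SVP in the gas phase, 6.7 kcal/mol, is larger than that of partner B, 3.3 kcal/mol. Set against that is an electronic interaction energy of -10.6 kcal/mol between the two distorted partners at the transition state at B3LYP-D3(BJ)/def2-SVP in the gas phase. The overall step, from separate partners to the pyrazole, comes with a reaction energy in electronic energy with zero-point energy between the separate, relaxed molecules of the two sides at ωB97M-V/def2-TZVP//B3LYP-D3(BJ)/def2-SVP in the gas phase that comes to -113.7 kcal/mol. What remains is the height of the climb. In the calculation, keeping the structures of the saddle point and of the minima on both sides as B3LYP-D3(BJ)/def2-SVP gave them, the barrier in electronic energy with zero-point energy above the separated molecules in the gas phase is 2.3 kcal/mol at PBE0-D3(BJ)/def2-TZVP, 4.1 kcal/mol at ωB97X-D/6-311+G(d,p) and 4.0 kcal/mol at ωB97M-V/def2-TZVP. The blind forecast of 12.0 kcal/mol for the barrier in electronic energy with zero-point energy above the separated molecules at ωB97M-V/def2-TZVP//B3LYP-D3(BJ)/def2-SVP in the gas phase was 8.0 kcal/mol too high.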